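Let us start with what is drawn. The reactant is `C/N=N/C(=O)O`, and with the labels on the reacting atoms it is `C/[N:8]=[N:2]/[C:4](=O)[OH:1]`. N8 carries a methyl group and is doubly bonded to N2. N2 is attached to C4, the carbon of a carboxyl group, and C4 bears a carbonyl oxygen and the hydroxyl oxygen O1. The product is `C[N:8]([OH:1])[N:2]=[C:4]=O`: the hydroxyl group now sits on N8, next to the methyl group, and C4 is the middle carbon of an isocyanate group.

So the bookkeeping is brief. N8-O1 forms. O1-C4 breaks. N8-N2 drops to a single bond, and N2-C4 rises to a double bond. The reacting atoms O1, C4, N2 and N8 form a ring of four atoms at the transition state.

What would one say with only these drawings on the board? The forecaster reasoned that a tight four-membered arrangement and a strong carbon-oxygen bond to be given up should make the rearrangement costly. It thought that the lone pairs on the migrating oxygen could reach toward N8 while the old bond is partly intact. The forecaster judged that the isocyanate group would give some return, and it thought that nothing in the molecule would push the hydroxyl group across. On the sequence, the forecaster argued that the hydroxyl group would have to detach from C4 before it could reach N8 across the ring. The transition state was expected to be central. The forecaster pictured a single event, and it expected no hidden intermediate on the way.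

Now we walk along the path, and we need two conventions on the board. On the energies: energies are given in electronic energy at B3LYP-D3(BJ)/def2-SVP in the gas phase, unless something else is named, and a barrier is counted from the minimum at the reactant end of the path. On the bonding measures: charges are IAO charges and bond orders are Wiberg bond orders in the IAO basis.

We look at the oxygen and its two partners, C4 and N8, at the reactant end of the stretch. 1% into the stretch of the path in which the bonds change, the electronic energy at B3LYP-D3(BJ)/def2-SVP in the gas phase stands at 31.7 kcal/mol above the minimum at the reactant end of the path; N8-O1 is 2.24 Å long (bond order 0.05), O1-C4 is 1.38 Å long (1.03).

The next place to stop is the top of the profile, with the same two distances and bond orders in view. Where is that top? In the calculation, the transition state lies at 57% of the stretch of the path in which the bonds change. 57% into the stretch of the path in which the bonds change, the electronic energy at B3LYP-D3(BJ)/def2-SVP in the gas phase stands at 68.2 kcal/mol above the minimum at the reactant end of the path; N8-O1 is 1.84 Å long (bond order 0.55), O1-C4 is 1.72 Å long (0.53). Comparing the two bonds there, at the transition state, N8-O1 and O1-C4 are about equally far along.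

We can also ask where each bond passes its midpoint. For the new bond, N8-O1 reaches half of its change at 53% of the stretch of the path in which the bonds change. For the old one, O1-C4 reaches half of its change at 55% of that stretch. The blind forecast that O1-C4 would change before N8-O1 along the path stays open: the calculation does not settle it.

As to where the saddle point sits, the forecast that the transition state would be central holds: judged by how far the bond changes have come, the transition state is central. Concerning the form of the profile: the forecast that the path would run in one stage holds: the path runs in one stage.

That leaves the height. The path's own summit corresponds to a barrier of 68.2 kcal/mol in electronic energy above the minimum at the reactant end of the path at B3LYP-D3(BJ)/def2-SVP in the gas phase. A single-point energy on the same geometries yields a barrier of 72.4 kcal/mol in electronic energy above the minimum at the reactant end of the path at ωB97M-V/def2-TZVP//B3LYP-D3(BJ)/def2-SVP in the gas phase. For the height, then, the blind forecast of 45.0 kcal/mol for the barrier in electronic energy above the minimum at the reactant end of the path at B3LYP-D3(BJ)/def2-SVP in the gas phase came out 23.2 kcal/mol too low.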